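`C[Si](C)(C)C[N+:8]([C-:2](C)[CH:7]=[CH2:5])=[CH2:3]`

The bond to be made is C3-C5, in the ring closure `C[Si](C)(C)C[N+:8]([C-:2](C)[CH:7]=[CH2:5])=[CH2:3]>>C[Si](C)(C)C[N:8]1[C:2](C)=[CH:7][CH2:5][CH2:3]1`. C3-C5 forms, N8-C3 drops to a single bond, C7-C5 drops to a single bond, and C2-C7 rises to a double bond; no bond is drawn as breaking. In the reactant, C2 bears a formal negative charge and N8 a formal positive charge, C3 is a methylene carbon double-bonded to N8, and C5 is the terminal carbon of the vinyl group on C2. In the product, neither C2 nor N8 bears a formal charge. The second reaction, `C[C-:2]([CH:7]=[CH2:5])[N+:8](c1cccc([N+](=O)[O-])c1)=[CH2:3]>>C[C:2]1=[CH:7][CH2:5][CH2:3][N:8]1c1cccc([N+](=O)[O-])c1`, involves the same labelled atoms. One thing differs: the group on N8 is (trimethylsilyl)methyl in one member and 3-nitrophenyl in the other. That group stands on N8, an end of N8-C3, and one atom away from C3, which is an end of the new bond. What does the exchange of this group do to the barrier of the ring closure? What charges do C3 and C5 carry at each transition state? And where does each step end?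

The level is ωB97M-V/def2-TZVP//B3LYP-D3(BJ)/def2-SVP in the gas phase, the energies are given in electronic energy and a barrier is counted from the reactant at its lowest located minimum, unless something else is named. On the barrier of the ring closure, from the (trimethylsilyl)methyl member to the 3-nitrophenyl member the barrier in electronic energy above the reactant at its lowest located minimum at ωB97M-V/def2-TZVP//B3LYP-D3(BJ)/def2-SVP in the gas phase goes down by 1.9 kcal/mol, from 11.3 kcal/mol to 9.4 kcal/mol.

The transition states of the two members come next. Bond orders are Wiberg bond orders in the IAO basis and charges are IAO charges, at B3LYP-D3(BJ)/def2-SVP. As to the position on the path, the transition state is early in both members. C3 is the end of the new bond adjacent to N8, and the question goes to this atom. Here the charge on C3 at the transition state of the (trimethylsilyl)methyl member, -0.27 e, and that at the transition state of the 3-nitrophenyl member, -0.28 e, are about the same. C5 is bonded to C7 and stands at the other end of the chain from N8. At this end of the new bond, the charge on C5 at the transition state of the (trimethylsilyl)methyl member, -0.36 e, is more negative than that at the transition state of the 3-nitrophenyl member, -0.33 e.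

Both products are neutral five-membered rings, `CC1=CCCN1C[Si](C)(C)C` in one member and `CC1=CCCN1c1cccc([N+](=O)[O-])c1` in the other, and the group stays on the ring nitrogen. On where each step ends, the reaction energy in electronic energy between the reactant and the product, each at its lowest located minimum at ωB97M-V/def2-TZVP//B3LYP-D3(BJ)/def2-SVP in the gas phase for the (trimethylsilyl)methyl member, -43.5 kcal/mol, is higher than that for the 3-nitrophenyl member, -49.4 kcal/mol. For the pair of barriers once more, the barrier in electronic energy above the reactant at its lowest located minimum at B3LYP-D3(BJ)/def2-SVP in the gas phase for the 3-nitrophenyl member, 10.9 kcal/mol, is lower than that for the (trimethylsilyl)methyl member, 12.9 kcal/mol.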